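What can be read off the drawing, and nothing beyond it? The cyclopropyl member is `C/[CH:5]=[CH:8]/[CH2:1][O:6]/[CH:4]=[CH:7]/C1CC1`, and the 3-cyanophenyl member is `C/[CH:5]=[CH:8]/[CH2:1][O:6]/[CH:4]=[CH:7]/c1cccc(C#N)c1`. In both, a methyl group sits on C5. The one change is the group on C7: a cyclopropyl ring in one member, a 3-cyanophenyl group in the other. The step as drawn for the cyclopropyl member is `C/[CH:5]=[CH:8]/[CH2:1][O:6]/[CH:4]=[CH:7]/C1CC1>>C[C@H:5]([CH:8]=[CH2:1])[C@@H:7](C1CC1)[CH:4]=[O:6]`.

C7-C5 forms and O6-C1 breaks. C4-O6 rises to a double bond, C1-C8 rises to a double bond, C7-C4 drops to a single bond, and C8-C5 drops to a single bond. The changed group therefore stands on an atom that gains a bond, and O6 lies two bonds away from that atom. Two things are open. What does a new group on C7 do to the barrier, and what does it do at the transition state?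

The barrier comes first, and it needs a convention. Unless the sentence names something else, read every energy as electronic energy at ωB97M-V/def2-TZVP on geometries from B3LYP-D3(BJ)/def2-SVP in the gas phase and every barrier as measured from the reactant at its lowest located minimum. With that fixed, the comparison can be made: going from the cyclopropyl member to the 3-cyanophenyl member lowers the barrier in electronic energy above the reactant at its lowest located minimum at ωB97M-V/def2-TZVP//B3LYP-D3(BJ)/def2-SVP in the gas phase by 1.7 kcal/mol, from 35.6 kcal/mol to 33.9 kcal/mol.

A barrier alone says nothing about the structure at the saddle point, so that has to be looked at. At the transition state of each member, the reacting atoms form a ring of six atoms, a boat. By bond order is meant the Wiberg bond order in the IAO basis, at B3LYP-D3(BJ)/def2-SVP.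

The bond at the changed atom is the one to question. How long is C7-C5 in each member, and how far has it come? Then the bond at the other end of the ring: does O6-C1 differ between the members? The two members are about the same in the C7-C5 distance, the O6-C1 distance, the share of its change in bond order that C7-C5 has made and the share of its change in bond order that O6-C1 has made, all at the transition state.

Within each member, which of the two bonds has gone further? O6-C1 is further along than C7-C5 at the transition state of the cyclopropyl member, and O6-C1 is further along than C7-C5 at the transition state of the 3-cyanophenyl member.

Where on the path does the saddle point stand? In the calculation, the transition state is central in both members.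

Where does the step end? The reaction energy in electronic energy between the reactant and the product, each at its lowest located minimum at ωB97M-V/def2-TZVP//B3LYP-D3(BJ)/def2-SVP in the gas phase for the cyclopropyl member, -15.7 kcal/mol, is lower than that for the 3-cyanophenyl member, -13.3 kcal/mol.

A sceptic also asks for a second reading of the two barriers, from the method that supplied the geometries. The barrier in electronic energy above the reactant at its lowest located minimum at B3LYP-D3(BJ)/def2-SVP in the gas phase for the 3-cyanophenyl member, 27.1 kcal/mol, is lower than that for the cyclopropyl member, 28.6 kcal/mol.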